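`CC(C)C[C@H:3]1[CH:5]=[CH:4][CH2:1][S:2]1(=O)=O`

Two bonds have to break, C3-S2 and C1-S2, and both of them join the sulfur atom S2 to a carbon of the ring. No new bond to a further atom is drawn. The bonding within the carbon chain changes instead: C3-C5 rises to a double bond, C4-C1 rises to a double bond, and C5-C4 drops to a single bond.

The reactant `CC(C)C[C@H]1C=CCS1(=O)=O` is a five-membered ring. In the labelled drawing, `CC(C)C[C@H:3]1[CH:5]=[CH:4][CH2:1][S:2]1(=O)=O`, S2 carries two oxygen atoms and stands between C3 and C1, while the double bond of the ring joins C5 and C4. The two ends of the carbon chain differ as drawn. C3 is a stereocentre and carries the isobutyl group, and C1 is a methylene carbon. The chain of C3, C5, C4 and C1 stays in one piece throughout and becomes the diene `[CH2:1]=[CH:4]/[CH:5]=[CH:3]/CC(C)C`. S2 leaves with both of its oxygen atoms as sulfur dioxide, `O=S=O`. In the diene, C3 is a doubly bonded carbon and no longer a stereocentre, and C1 is the methylene end.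

As drawn, from left to right, this step is a cheletropic loss of sulfur dioxide from a 3-sulfolene to a diene.

Several matters stay open for this particular case. Does the way from the ring to the two products run through one stage or several? Where on the path does the transition state lie? How high is the barrier? And do C3-S2 and C1-S2 change together or one after the other? Each of these questions can be taken up along the path, starting from the ring and moving toward the products.

The level is B3LYP-D3(BJ)/def2-SVP in the gas phase and the energies are given in electronic energy, unless something else is named; a barrier is counted from the minimum at the reactant end of the path. By bond order is meant the Wiberg bond order in the IAO basis, by charge the IAO charge.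

The overall form of the profile comes before any single point on it. In the calculation, the path has a single stage.

The place to look at next is the top of the climb, and with it the two bonds from S2 to the ends of the carbon chain. The transition state lies at 48% of the stretch of the path in which the bonds change. Attention goes to those two bonds in the molecule at that spot, and 48% into the stretch of the path in which the bonds change, the electronic energy at B3LYP-D3(BJ)/def2-SVP in the gas phase stands at 19.1 kcal/mol above the minimum at the reactant end of the path; C3-S2 is 2.43 Å long (bond order 0.29), C1-S2 is 2.19 Å long (0.42). Judged by how far the bond changes have come, the transition state is central.

The height of the climb is the next matter. For the step as a whole there is a barrier in electronic energy above the minimum at the reactant end of the path at B3LYP-D3(BJ)/def2-SVP in the gas phase that comes to 19.1 kcal/mol. Beside it stands a barrier in electronic energy above the minimum at the reactant end of the path at ωB97M-V/def2-TZVP//B3LYP-D3(BJ)/def2-SVP in the gas phase that comes to 32.2 kcal/mol.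

For the sequence of the two bonds, the calculation places each of them on the path separately. C3-S2 is half changed at 41% of the stretch of the path in which the bonds change. C1-S2 is half changed at 51% of that stretch.

What remains to look at lies beyond the top of the climb, at the same two bonds from S2, toward the close of the stretch in which the bonding changes. 97% into the stretch of the path in which the bonds change, the electronic energy at B3LYP-D3(BJ)/def2-SVP in the gas phase stands at 8.0 kcal/mol above the minimum at the reactant end of the path; C3-S2 is 2.87 Å long (bond order 0.05), C1-S2 is 2.86 Å long (0.06).

At 97% of that stretch the path is not yet at its end: the energy there lies 4.0 kcal/mol above the minimum at the product end of the path. The calculation gives a reaction energy of 4.0 kcal/mol in electronic energy between the minima at the two ends of the path at B3LYP-D3(BJ)/def2-SVP in the gas phase. For steps of this kind the more reliable ωB97M-V/def2-TZVP puts the reaction energy about 13 kcal/mol higher than B3LYP-D3(BJ)/def2-SVP does, which would make it about +17 kcal/mol for this step.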